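`CN(C)C(=O)[C@:8]1([S@@:3](C)=[O:2])CCC[CH2:4]1`

Start with what you can read off the drawing. One ring carbon, C8, carries the dimethylamide group and also the sulfur S3, which bears a methyl group and the oxygen O2. Its ring neighbour C4 carries the hydrogen H4. The ring itself has five members. Here is the step as drawn: `CN(C)C(=O)[C@:8]1([S@@:3](C)=[O:2])CCC[CH2:4]1>>CN(C)C(=O)[C:8]1=[CH:4]CCC1.C[S:3][OH:2]`.

As drawn, from left to right, this step is a sulfoxide syn elimination.

What has to change? As drawn, H4-O2 forms, H4-C4 breaks, C8-S3 breaks, S3-O2 drops to a single bond and C4-C8 rises to a double bond.

How high should the barrier be, going by the structures alone? The forecaster reasoned that the amide on C8 would ease the lengthening of C8-S3. It thought the ring would hold C4-H4 close to eclipsed with C8-S3 at small conformational cost. The forecaster expected conjugation with the carbonyl to develop on the s-cis path. It concluded that these effects should keep the barrier below that of a plain sulfoxide.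

And the end of the step? The forecaster judged that breaking C8-S3 and H4-C4 would cost more than forming H4-O2 and the new carbon-carbon pi bond would repay, and that the new conjugation would offset part of this. It expected the products to lie above the reactant.

Now to the calculation. Here the level is ωB97M-V/def2-TZVP//B3LYP-D3(BJ)/def2-SVP in the gas phase, energies are told in electronic energy and a barrier is measured from the reactant at its lowest located minimum, save where something else is named. For this saddle point the calculation arrives at a barrier that comes to 33.5 kcal/mol in electronic energy above the reactant at its lowest located minimum at ωB97M-V/def2-TZVP//B3LYP-D3(BJ)/def2-SVP in the gas phase. The blind forecast of 26.0 kcal/mol for the barrier in electronic energy above the reactant at its lowest located minimum at ωB97M-V/def2-TZVP//B3LYP-D3(BJ)/def2-SVP in the gas phase proved 7.5 kcal/mol too low.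

Does that number depend on where you start counting? A second starting point gives a barrier that comes to 33.2 kcal/mol in electronic energy above the minimum at the reactant end of the path at ωB97M-V/def2-TZVP//B3LYP-D3(BJ)/def2-SVP in the gas phase.

What happens when you keep the geometries and change the level? On the geometries optimised at B3LYP-D3(BJ)/def2-SVP, the saddle point's and those of the minima on both sides, the barrier in electronic energy above the reactant at its lowest located minimum in the gas phase comes to 20.7 kcal/mol at B3LYP-D3(BJ)/def2-SVP, 29.5 kcal/mol at M06-2X/6-31G(d), 32.1 kcal/mol at M06-2X/def2-TZVP, 28.4 kcal/mol at ωB97X-D/6-311+G(d,p) and 33.5 kcal/mol at ωB97M-V/def2-TZVP. Take the shifts one by one. From B3LYP-D3(BJ)/def2-SVP to M06-2X/6-31G(d)//B3LYP-D3(BJ)/def2-SVP the barrier, counted from the reactant at its lowest located minimum, rises by 8.8 kcal/mol; both barriers are in electronic energy in the gas phase. Next, from B3LYP-D3(BJ)/def2-SVP to M06-2X/def2-TZVP//B3LYP-D3(BJ)/def2-SVP the barrier, counted from the reactant at its lowest located minimum, rises by 11.4 kcal/mol; both barriers are in electronic energy in the gas phase. Finally, from B3LYP-D3(BJ)/def2-SVP to ωB97X-D/6-311+G(d,p)//B3LYP-D3(BJ)/def2-SVP the barrier, counted from the reactant at its lowest located minimum, rises by 7.7 kcal/mol; both barriers are in electronic energy in the gas phase.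

Where does the step lead? The step has a 5.0 kcal/mol reaction energy in electronic energy between the minima at the two ends of the path at ωB97M-V/def2-TZVP//B3LYP-D3(BJ)/def2-SVP in the gas phase. Another level gives a -4.4 kcal/mol reaction energy in electronic energy between the minima at the two ends of the path at B3LYP-D3(BJ)/def2-SVP in the gas phase. A third figure is a 17.2 kcal/mol reaction energy in electronic energy between the separate, relaxed molecules of the two sides at ωB97M-V/def2-TZVP//B3LYP-D3(BJ)/def2-SVP in the gas phase. The blind forecast of 8.0 kcal/mol for the reaction energy in electronic energy between the separate, relaxed molecules of the two sides at ωB97M-V/def2-TZVP//B3LYP-D3(BJ)/def2-SVP in the gas phase proved 9.2 kcal/mol too low.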